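`[N-:9]=[N+:6]=[O:8].COC(OC)[C:5](C)=[CH2:7]>>COC(OC)[C@:5]1(C)[N:9]=[N:6][O:8][CH2:7]1`

`[N-:9]=[N+:6]=[O:8].C[C:5](CC#N)=[CH2:7]>>C[C@:5]1(CC#N)[N:9]=[N:6][O:8][CH2:7]1`

Taken from left to right as drawn, each of the two reactions is a 1,3-dipolar cycloaddition of nitrous oxide to an alkene.

The one thing that changes from one drawing to the other is the group on C5: a dimethoxymethyl group in the dimethoxymethyl member, a cyanomethyl group in the cyanomethyl member. On the left-hand side of each reaction stand two molecules: nitrous oxide, the chain N9, N6, O8 with N6 in the middle, and an alkene with its double bond between C5 and C7. C7 is a bare methylene end; C5 also bears a methyl group. On the right-hand side stands one molecule, a ring of five atoms running C5, N9, N6, O8, C7 and back to C5. In both reactions the right-hand side has two bonds that the left-hand side has not: O8-C7 and N9-C5. Two double bonds are gone: C5-C7 drops to a single bond, and O8-N6 drops to a single bond. The formal charges on N9 and N6 are gone too. The varied group stands directly on C5, an atom whose bonds change, on both sides of the arrow. In the dimethoxymethyl member one carbon joins C5 and carries the two methoxy groups. In the cyanomethyl member a methylene joins C5 and carries the cyano group, with the cyano carbon two bonds from C5.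

Gas phase and electronic energy are common to the four reaction energies; both reaction energies are defined alike: the difference between the separate, relaxed molecules of the two sides, with the left-hand side subtracted; reactants and products keep the structures optimised at B3LYP-D3(BJ)/def2-SVP, at whichever level their energy is computed; lower means more negative or less positive, and a lower member is named only where the two differ by more than 1.0 kcal/mol.

Taken at B3LYP-D3(BJ)/def2-SVP, the reaction energy is -9.3 kcal/mol in the dimethoxymethyl member's case and -6.8 kcal/mol in the cyanomethyl member's; the difference comes to 2.5 kcal/mol, and the lower value belongs to the dimethoxymethyl member.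

For the reaction energy at B3LYP-D3(BJ)/def2-TZVP the calculation returns -4.7 kcal/mol for the dimethoxymethyl member and -3.2 kcal/mol for the cyanomethyl member; the difference comes to 1.5 kcal/mol, and the lower value belongs to the dimethoxymethyl member.

The difference, the cyanomethyl member's reaction energy less the dimethoxymethyl member's, is what a formal exchange would cost or give: the cyanomethyl member's reaction forwards together with the dimethoxymethyl member's backwards.

Between B3LYP-D3(BJ)/def2-SVP and B3LYP-D3(BJ)/def2-TZVP the shifts in reaction energy are +4.6 kcal/mol for the dimethoxymethyl member, +3.6 kcal/mol for the cyanomethyl member; that takes the difference from +2.5 kcal/mol to +1.5 kcal/mol: a change of 1.0 kcal/mol.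

For 245 counted pairs from 216 reactions of the class, the median sizes are 3.9 kcal/mol for the shift of a reaction energy and 0.4 kcal/mol for the change of a difference; in eight pairs out of ten the change stays at 0.8 kcal/mol or less; 179 pairs can be ranked at B3LYP-D3(BJ)/def2-SVP, and at B3LYP-D3(BJ)/def2-TZVP the ranking is unchanged in 162, reversed in none and lost, as too close, in 17; this pair was itself counted for the class.

For one more pair from the class, take the difference at B3LYP-D3(BJ)/def2-TZVP to be its value at B3LYP-D3(BJ)/def2-SVP: within 0.8 kcal/mol of that value eight times out of ten; of the 179 ranked pairs the ranking survives in 162; one reaction energy alone shifts by 3.9 kcal/mol in the median, at least double the 0.4 kcal/mol of a difference; whether either level is right in itself, these counts do not say.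

Held against that rule, this pair's difference changes by 1.0 kcal/mol, outside the rule's 0.8 kcal/mol; and the dimethoxymethyl member keeps the lower reaction energy from B3LYP-D3(BJ)/def2-SVP to B3LYP-D3(BJ)/def2-TZVP.

How often such an estimate holds was counted on some computed cases of the class; for further cases it may hold less often.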